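`C/[CH:8]=[CH:5]/[CH2:6][O:7][CH:4]=[CH2:9]`

Two bonds carry this rearrangement: C9-C8 forms and O7-C6 breaks. The starting molecule is `C/[CH:8]=[CH:5]/[CH2:6][O:7][CH:4]=[CH2:9]`, and what comes out is `C[C@H:8]([CH2:9][CH:4]=[O:7])[CH:5]=[CH2:6]`.

What else does the drawing demand? Reading along the chain, C9 is doubly bonded to C4, C4 is bonded to O7, O7 to C6, C6 to C5, and C5 is doubly bonded to C8, which bears a methyl group. In the product C4-O7 rises to a double bond, and so an aldehyde group appears. C6-C5 rises to a double bond as well, giving a vinyl group. C9-C4 drops to a single bond. C5-C8 drops to a single bond. C8 ends with four different neighbours and is a stereocentre in the product.

What shape do the reacting atoms take? C9, C4, O7, C6, C5 and C8 are six atoms in a row, so joining the ends closes a ring of six atoms. The calculation finds this ring at the transition state as a chair.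

Several things remain open. Does the change run through an intermediate? Where along the path does the transition state lie? Which of the two sigma bonds has come further there? How high is the barrier?

Two conventions come before any number. For the bonds, by bond order is meant the Wiberg bond order in the IAO basis, by charge the IAO charge. For the energies, what follows is electronic energy at B3LYP-D3(BJ)/def2-SVP in the gas phase wherever nothing else is named, with each barrier counted from the minimum at the reactant end of the path.

On the question of an intermediate, the calculation finds that the path runs in one stage.

Now the walk begins at the reactant end. The things to look at are the distance between the two carbon ends, C9 and C8, and the state of the bond from O7 to C6. The calculation gives that at 3% of the stretch of the path in which the bonds change the electronic energy at B3LYP-D3(BJ)/def2-SVP in the gas phase is 13.1 kcal/mol above the minimum at the reactant end of the path, with C9-C8 at 2.68 Å (bond order 0.04), O7-C6 at 1.49 Å (0.87).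

Where is the top? According to the calculation, the transition state comes at 41% of the stretch of the path in which the bonds change. As to its character, judged by how far the bond changes have come, the transition state is central.

Which of the two bonds has come further at that place? The calculation gives that O7-C6 is further along than C9-C8 at the transition state.

Can each bond be given its own mark on the path? For the breaking bond, O7-C6 is half changed at 37% of the stretch of the path in which the bonds change. For the forming bond, C9-C8 is half changed at 55% of that stretch.

The next place to look lies beyond the top, with the same two distances and bond orders in view. The calculation gives that at 51% of the stretch of the path in which the bonds change the electronic energy at B3LYP-D3(BJ)/def2-SVP in the gas phase is 25.3 kcal/mol above the minimum at the reactant end of the path, with C9-C8 at 2.25 Å (bond order 0.44), O7-C6 at 2.05 Å (0.28).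

How high is the climb itself? For the path just walked the calculation gives a 26.7 kcal/mol barrier in electronic energy above the minimum at the reactant end of the path at B3LYP-D3(BJ)/def2-SVP in the gas phase. On the same geometries the second method gives a 31.8 kcal/mol barrier in electronic energy above the minimum at the reactant end of the path at ωB97M-V/def2-TZVP//B3LYP-D3(BJ)/def2-SVP in the gas phase.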